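`CC(C)(C)[C:5](=O)[O:1]/[C:4](C)=[N:8]/C`

Start with what is drawn. C5 carries a tert-butyl group and a carbonyl oxygen. C5 is also tied to O1. O1 sits on C4, which bears a methyl group and a double bond to N8. N8 carries a methyl group of its own. So the chain runs C5, O1, C4, N8. The whole change is `CC(C)(C)[C:5](=O)[O:1]/[C:4](C)=[N:8]/C>>CC(C)(C)[C:5](=O)[N:8](C)[C:4](C)=[O:1]`. I read it bond by bond. N8-C5 forms. O1-C5 breaks. C4-O1 rises to a double bond, and C4-N8 drops to a single bond. The acyl group has walked from O1 to N8 across C4. Nothing has left, so the two sides are isomers, and the product `C[C:4](=[O:1])[N:8](C)[C:5](=O)C(C)(C)C` has two carbonyl groups on N8.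

How hard should that walk be? The forecaster pictured the attack and the loss of O1 as one motion. It reasoned that the tight cyclic path would force awkward angles at C4 and C5. The tert-butyl group should get in the way of N8 and make C5 a poorer target. The methyl on N8 was thought to be too small to hinder much. The forecaster expected these effects to push the barrier up.

And the energy of the change? The forecaster reasoned that the new carbonyl on C4 would be a strong double bond. It expected the nitrogen lone pair to spread over two carbonyl groups. The forecaster thought that pressure from the tert-butyl group would take back part of that gain. It concluded that the product should still lie clearly under the reactant.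

Now I need energies. From here on, energies are given in electronic energy at ωB97M-V/def2-TZVP//B3LYP-D3(BJ)/def2-SVP in the gas phase, unless something else is named, and a barrier is counted from the reactant at its lowest located minimum. I go to the saddle point and commit to one figure: the calculation has a barrier of 19.2 kcal/mol in electronic energy above the reactant at its lowest located minimum at ωB97M-V/def2-TZVP//B3LYP-D3(BJ)/def2-SVP in the gas phase. For the height of the climb, the blind forecast of 30.0 kcal/mol for the barrier in electronic energy above the reactant at its lowest located minimum at ωB97M-V/def2-TZVP//B3LYP-D3(BJ)/def2-SVP in the gas phase lies 10.8 kcal/mol over the calculated value.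

Next, the two ends of the step. The calculation arrives at a reaction energy of -9.8 kcal/mol in electronic energy between the separate, relaxed molecules of the two sides at ωB97M-V/def2-TZVP//B3LYP-D3(BJ)/def2-SVP in the gas phase. The blind forecast of -16.0 kcal/mol for the reaction energy in electronic energy between the separate, relaxed molecules of the two sides at ωB97M-V/def2-TZVP//B3LYP-D3(BJ)/def2-SVP in the gas phase lies 6.2 kcal/mol under the calculated value.

Back to the saddle point. It is one structure, and I keep its geometry while I swap the method. The barrier in electronic energy above the reactant at its lowest located minimum in the gas phase, always with the saddle point and the minima on both sides as optimised at B3LYP-D3(BJ)/def2-SVP, comes to 18.0 kcal/mol at B3LYP-D3(BJ)/def2-SVP, 21.8 kcal/mol at M06-2X/6-31G(d), 17.3 kcal/mol at PBE0-D3(BJ)/def2-SVP, 19.3 kcal/mol at ωB97X-D/def2-SVP and 19.2 kcal/mol at ωB97M-V/def2-TZVP.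

I compare each against the level that made the geometries. One comparison at a time. Going from B3LYP-D3(BJ)/def2-SVP to M06-2X/6-31G(d)//B3LYP-D3(BJ)/def2-SVP, in electronic energy in the gas phase, raises the barrier, counted from the reactant at its lowest located minimum, by 3.9 kcal/mol. The second comparison comes next. Going from B3LYP-D3(BJ)/def2-SVP to ωB97X-D/def2-SVP//B3LYP-D3(BJ)/def2-SVP, in electronic energy in the gas phase, raises the barrier, counted from the reactant at its lowest located minimum, by 1.3 kcal/mol. Then the third. Going from B3LYP-D3(BJ)/def2-SVP to PBE0-D3(BJ)/def2-SVP//B3LYP-D3(BJ)/def2-SVP, in electronic energy in the gas phase, moves the barrier, counted from the reactant at its lowest located minimum, by 0.6 kcal/mol, which counts as about the same.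

Last come the surroundings, four continuum settings in turn. I begin with the polar solvent. Going from the gas phase to a conductor-like polarizable continuum model of acetonitrile at B3LYP-D3(BJ)/def2-SVP, in electronic energy, lowers the barrier, counted from the reactant at its lowest located minimum, by 1.2 kcal/mol. Its second model is next. Going from the gas phase to the SMD (solvation model based on density) continuum model of acetonitrile at B3LYP-D3(BJ)/def2-SVP, in electronic energy, lowers the barrier, counted from the reactant at its lowest located minimum, by 1.4 kcal/mol. Now I change the solvent. Going from the gas phase to a conductor-like polarizable continuum model of toluene at B3LYP-D3(BJ)/def2-SVP, in electronic energy, moves the barrier, counted from the reactant at its lowest located minimum, by 0.6 kcal/mol, which counts as about the same. One model remains. Going from the gas phase to the SMD (solvation model based on density) continuum model of toluene at B3LYP-D3(BJ)/def2-SVP, in electronic energy, lowers the barrier, counted from the reactant at its lowest located minimum, by 1.4 kcal/mol.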